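Take the two drawn reactions side by side. The acetyl member is `CC(=O)/[CH:4]=[N+:9](/C)[O-:3].CC[C:2](C)=[CH2:7]>>CC[C@:2]1(C)[O:3][N:9](C)[C@@H:4](C(C)=O)[CH2:7]1`, and the vinyl member is `C=C/[CH:4]=[N+:9](/C)[O-:3].CC[C:2](C)=[CH2:7]>>C=C[C@@H:4]1[N:9](C)[O:3][C@@:2](C)(CC)[CH2:7]1`. What sits on the reacting atoms? C2 carries a methyl group and an ethyl group, C7 is a bare methylene end, N9 carries a methyl group, and O3 is the formally negative oxygen of the dipole. On C4 you find the one group that differs: an acetyl group in one member, a vinyl group in the other. Where does that put the change? Right on a reacting atom: C4 gains a bond to C7. You can read the rest off the drawing too. Two bonds form, C4-C7 and O3-C2, and a five-membered ring closes. C4-N9 and C7-C2 each drop to a single bond.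

What would you guess from the structures alone? The forecaster reasoned that the dipole would control the barrier, and it thought that the group on C4 would decide how well the dipole accepts electrons. The forecaster expected the carbonyl of the acetyl group to pull electron density out of the dipole and to lower its empty orbital. The forecaster thought that the vinyl group would delocalise the dipole and add no such activation. The forecaster concluded that the vinyl member would have the higher barrier, and it expected the acetyl member to lie below it by a stated gap.

The level is ωB97M-V/def2-TZVP//B3LYP-D3(BJ)/def2-SVP in the gas phase, the energies are given in electronic energy and a barrier is counted from the separated molecules, unless something else is named. The blind forecast that the acetyl member would have the lower barrier holds: the barrier in electronic energy above the separated molecules at ωB97M-V/def2-TZVP//B3LYP-D3(BJ)/def2-SVP in the gas phase for the acetyl member, 13.7 kcal/mol, is lower than that for the vinyl member, 15.9 kcal/mol. On the size of the gap, the blind forecast of 2.5 kcal/mol for the gap by which the acetyl member would lie below the other, both barriers taken in electronic energy above the separated molecules at ωB97M-V/def2-TZVP//B3LYP-D3(BJ)/def2-SVP in the gas phase, came out 0.3 kcal/mol too large, which counts as a hit. Swap acetyl for vinyl on C4, and the barrier in electronic energy above the separated molecules at ωB97M-V/def2-TZVP//B3LYP-D3(BJ)/def2-SVP in the gas phase of the vinyl member lies 2.2 kcal/mol above that of the acetyl member. Here is the same pair once more: the barrier in electronic energy above the separated molecules at B3LYP-D3(BJ)/def2-SVP in the gas phase for the vinyl member, 11.6 kcal/mol, is higher than that for the acetyl member, 9.3 kcal/mol.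

What do you find at the two transition states? Each has a ring of five reacting atoms and each is exo, and in the acetyl member the carbonyl group is s-trans. For what comes next, charges are IAO charges and bond orders are Wiberg bond orders in the IAO basis, at B3LYP-D3(BJ)/def2-SVP. Start at the atom that carries the change, C4, and its new bond to C7. The optimised structures have 2.16 Å for C4-C7 and 2.15 Å for O3-C2 at the transition state of the acetyl member, and 2.17 Å for C4-C7 and 2.09 Å for O3-C2 at the transition state of the vinyl member. The two members are about the same in the C4-C7 distance, the charge on O3, the charge on C7 and the charge on C2, all at the transition state.

Now turn to the other new bond, O3-C2, at the opposite end of the dipole. O3-C2 at the transition state of the acetyl member, 2.15 Å, is longer than that bond at the transition state of the vinyl member, 2.09 Å. What charge does C4 carry meanwhile? The charge on C4 at the transition state of the acetyl member, -0.09 e, is more negative than that at the transition state of the vinyl member, -0.03 e.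

How do you place each transition state along the path? The transition state of the acetyl member is early, and the transition state of the vinyl member is central. C4-C7 and O3-C2 are about equally far along at the transition state of the vinyl member. Where does each step end? Each ends in the five-membered ring, and the reaction energy in electronic energy between the separate, relaxed molecules of the two sides at ωB97M-V/def2-TZVP//B3LYP-D3(BJ)/def2-SVP in the gas phase for the acetyl member, -35.4 kcal/mol, is lower than that for the vinyl member, -33.3 kcal/mol.

And the O3-C2 distance at the transition state, does it go along with the barrier?

In this pair the lower barrier in electronic energy above the separated molecules at ωB97M-V/def2-TZVP//B3LYP-D3(BJ)/def2-SVP in the gas phase goes with the longer O3-C2 distance at the transition state.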